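`C[Si](C)(C)[C:3]1=[CH:4][C:9](=O)[C@@H:2]1C#N`

A trimethylsilyl group sits on C3, a cyano group and one hydrogen sit on C2, one hydrogen sits on C4, and a carbonyl oxygen sits on C9 in the reaction `C[Si](C)(C)[C:3]1=[CH:4][C:9](=O)[C@@H:2]1C#N>>C[Si](C)(C)/[C:3]([CH:4]=[C:9]=O)=[CH:2]/C#N`.

The step drawn here, read from left to right, is an electrocyclic ring opening of a cyclobutenone to a vinylketene.

The molecule on the left is a four-membered ring made of C2, C3, C4 and C9. C3 and C4 share the ring's carbon-carbon double bond. C9 is the ketone carbon, bonded to both C2 and C4, and C2 is drawn as a stereocentre. The molecule on the right is an open chain with no ring. C9-C2 breaks, and no bond joins a new pair of atoms. C3-C2 rises to a double bond. C9-C4 also rises to a double bond, while C4-C3 drops to a single bond. C9 now carries two double bonds, one to C4 and one to oxygen, and forms the ketene end of the chain. C2 is no longer a stereocentre on the right. The double bond C3-C2 is drawn with the trimethylsilyl group and the cyano group on opposite sides.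

One set of geometries, optimised at B3LYP-D3(BJ)/def2-SVP, serves both levels; by reaction energy is meant the difference between the minima at the two ends of the path; the energies are electronic, in the gas phase.

At B3LYP-D3(BJ)/def2-SVP this step's reaction energy is -8.1 kcal/mol; at ωB97M-V/def2-TZVP it is -4.6 kcal/mol; that is a shift of +3.5 kcal/mol.

Within the class, over 127 counted steps, the median shift is +3.3 kcal/mol, with eight of ten between +1.9 kcal/mol and +5.0 kcal/mol; this step, one of those counted, lies inside that span.

For a further step in this class, the reaction energy at ωB97M-V/def2-TZVP is estimated as the one at B3LYP-D3(BJ)/def2-SVP plus 3.3 kcal/mol, usually to within 1.7 kcal/mol, that span's farthest reach from its median; it is the shift's spread that the margin measures: how near either level comes to the true value is another matter.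

On this step: -8.1 kcal/mol plus 3.3 kcal/mol gives -4.8 kcal/mol, where ωB97M-V/def2-TZVP gives -4.6 kcal/mol, 0.2 kcal/mol away, inside the margin.

How often such an estimate holds was counted on some computed cases of the class; for further cases it may hold less often.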